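In `Fc1ccc([N:9]=[N+:2]=[N-:7])cc1.CS[C:1]#[C:5]C>>CS[c:1]1[n:7][n:2][n:9](-c2ccc(F)cc2)[c:5]1C`, the azide nitrogen N9 carries a para-fluorophenyl group, and the two carbons of the alkyne carry different groups: C1 a methylthio group, bound through sulfur, and C5 a methyl group. The step drawn here, read from left to right, is a 1,3-dipolar cycloaddition of an azide to an alkyne. The azide `[N-:7]=[N+:2]=[N:9]c1ccc(F)cc1` is a chain of three nitrogens, N9, N2 and N7, with N9 bonded to a carbon of the aryl ring, N2 bearing the formal positive charge and N7, at the open end of the chain, the formal negative charge. The fluorine stands on the ring carbon opposite the one bonded to N9, and it takes part in no bond that changes. The partner `C[C:5]#[C:1]SC` is built around one triple bond, C1-C5, with sulfur on C1 and a methyl carbon on C5; the sulfur carries a methyl group of its own. Neither alkyne carbon bears a hydrogen. Two bonds form in this step, each between an end of the azide chain and a carbon of the alkyne: N9-C5 and N7-C1. The drawing fixes the pairing: the aryl-bearing nitrogen meets the methyl-bearing carbon, and the open-end nitrogen meets the sulfur-bearing carbon. The product `CS[c:1]1[n:7][n:2][n:9](-c2ccc(F)cc2)[c:5]1C` holds every atom of the two reactants. New in it is a five-membered triazole ring of C1, N7, N2, N9 and C5, in which N9 bears the aryl group, C5 the methyl group and C1 the methylthio group, and the formal charges of the azide are gone. On geometries from B3LYP-D3(BJ)/def2-SVP throughout: electronic energies in the gas phase, with barriers from the separated molecules. At M06-2X/def2-TZVP this step's barrier is 23.0 kcal/mol, at ωB97M-V/def2-TZVP 19.9 kcal/mol: a move by -3.1 kcal/mol. Its class, 131 steps computed alike, has a median of -2.7 kcal/mol for that change, with eight of ten from -3.2 kcal/mol to -2.3 kcal/mol: this step lies inside that span. For a next step of this class computed alike: add the class's median to the barrier at M06-2X/def2-TZVP and allow for 0.5 kcal/mol: in eight of ten or more of these steps the sum lay that near the barrier at ωB97M-V/def2-TZVP. This step's own sum, 20.3 kcal/mol, misses its barrier at ωB97M-V/def2-TZVP by 0.4 kcal/mol: within the allowance; without the median added the miss is 3.1 kcal/mol; this step is itself among the 131 steps counted.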